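In `C[C:8](C/[N:7]=[C:9](/N)O)=[O:6]>>C[C:8]12C[N:7]1[C:9](N)(O)[O:6]2` two bonds have to be made, C8-N7 and C9-O6, and two double bonds, C8-O6 and C9-N7, have to become single bonds. In this step a carbon-nitrogen bond forms, a carbon-oxygen bond forms, a carbon-nitrogen double bond becomes a single bond and a carbon-oxygen double bond becomes a single bond; the steps of its class, steps that start from one molecule, taken from two public data sets and computed anew, all share this pattern of bonds between the same elements. For the class it counts which bonds change and which of them share an atom, nothing else in the molecule; no member has more than 8 non-hydrogen atoms.

The reactant is a neutral open chain with no ring and no formal charge as drawn. C8 is a ketone carbon: it carries O6 as its carbonyl oxygen, a methyl group and a methylene group. That methylene group joins C8 to the imine nitrogen N7, and N7 is double-bonded to C9. Besides N7, C9 carries an amino group and a hydroxyl group. Along the chain, one carbon separates C8 from N7, and three atoms separate O6 from C9.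

The product is bicyclic, with two new rings that share the C8-N7 bond: a three-membered ring of C8, N7 and the methylene carbon, and a four-membered ring of C8, N7, C9 and O6. C8 now bears O6, N7, the methyl group and the methylene group, each by a single bond. N7 is an amine nitrogen bonded to three carbons, O6 is an ether oxygen between C8 and C9, and C9 is a saturated carbon that bears N7, O6, the amino group and the hydroxyl group.

The geometries come from B3LYP-D3(BJ)/def2-SVP; the barriers, electronic energies in the gas phase, count from the minimum at the reactant end of the path. -4.7 kcal/mol: by so much this step's barrier moves from B3LYP-D3(BJ)/def2-SVP, 59.9 kcal/mol, to ωB97M-V/def2-TZVP, 55.2 kcal/mol. The 36 steps of its class computed alike show -4.5 kcal/mol in the median for that change, eight of ten between -8.3 kcal/mol and -3.0 kcal/mol: this step lies inside that span. What carries over to a next step computed alike is the barrier at B3LYP-D3(BJ)/def2-SVP plus the class's median, with an allowance of 3.8 kcal/mol, as an estimate of the barrier at ωB97M-V/def2-TZVP: it held in eight of ten or more of these steps. Two distances for this step: 4.7 kcal/mol between its barriers at B3LYP-D3(BJ)/def2-SVP and at ωB97M-V/def2-TZVP as they stand, 0.2 kcal/mol once the median is added (55.4 kcal/mol): the latter is within the allowance. This step belongs to the 36 steps counted.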